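Two bonds have to break in `F[C:9]1=[C:5](Cl)[CH2:4][C:6](=[O:8])[CH2:2]1>>[O+:8]#[C-:6].F[C:9](=[CH2:2])[C:5](Cl)=[CH2:4]`: C2-C6 and C4-C6. Both belong to C6. No bond forms between atoms that were apart, and the other changes lie in bonds already present. C2-C9 rises to a double bond and C5-C4 rises to a double bond, while C9-C5 drops to a single bond. C6-O8 rises to a triple bond.

Which atoms leave, and what remains? The five-membered ring of `[O:8]=[C:6]1[CH2:2][C:9](F)=[C:5](Cl)[CH2:4]1` holds C2, C4, C5, C6 and C9, with fluorine on C9, chlorine on C5 and the carbonyl group at C6. C6 departs with O8 as `[C-]#[O+]`, and the four remaining carbons form the open chain `[CH2:2]=[C:9](F)[C:5](=[CH2:4])Cl`, with methylene ends at C2 and C4. As drawn, from left to right, this step is a cheletropic loss of carbon monoxide from a cyclic ketone to a diene.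

Where was this path located? The saddle point and the minima on both sides were optimised at B3LYP-D3(BJ)/def2-SVP in gas phase, and each further level in this text is a single point on those geometries. Three questions stay open. How high is the barrier at each level, what is the reaction energy at each, and how large is each shift against the geometry's own level?

Begin with the barrier. The level is B3LYP-D3(BJ)/def2-SVP in the gas phase and the energies are given in electronic energy, unless something else is named; a barrier is counted from the reactant at its lowest located minimum. For the loss of the carbonyl carbon and its oxygen, the calculation arrives at a 53.9 kcal/mol barrier in electronic energy above the reactant at its lowest located minimum at B3LYP-D3(BJ)/def2-SVP in the gas phase. The first single point on the same structures comes to a 54.8 kcal/mol barrier in electronic energy above the reactant at its lowest located minimum at B3LYP/def2-SVP//B3LYP-D3(BJ)/def2-SVP in the gas phase. The second yields a 53.9 kcal/mol barrier in electronic energy above the reactant at its lowest located minimum at M06-2X/6-311+G(d,p)//B3LYP-D3(BJ)/def2-SVP in the gas phase. The third stands at a 58.0 kcal/mol barrier in electronic energy above the reactant at its lowest located minimum at PBE0-D3(BJ)/def2-TZVP//B3LYP-D3(BJ)/def2-SVP in the gas phase.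

What separates the two sides of the equation, once the ring has gone and both products have relaxed? On the optimised structures the step has a reaction energy of 26.1 kcal/mol in electronic energy between the separate, relaxed molecules of the two sides at B3LYP-D3(BJ)/def2-SVP in the gas phase. The first single point assigns it a reaction energy of 23.0 kcal/mol in electronic energy between the separate, relaxed molecules of the two sides at B3LYP/def2-SVP//B3LYP-D3(BJ)/def2-SVP in the gas phase. Next comes a reaction energy of 20.8 kcal/mol in electronic energy between the separate, relaxed molecules of the two sides at M06-2X/6-311+G(d,p)//B3LYP-D3(BJ)/def2-SVP in the gas phase. The series closes with a reaction energy of 32.5 kcal/mol in electronic energy between the separate, relaxed molecules of the two sides at PBE0-D3(BJ)/def2-TZVP//B3LYP-D3(BJ)/def2-SVP in the gas phase.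

That leaves the shifts of the barrier, taken in the same order. At B3LYP-D3(BJ)/def2-SVP, in electronic energy, the D3(BJ) dispersion term moves the barrier, counted from the reactant at its lowest located minimum, by 0.8 kcal/mol, which counts as about the same. For the second single point, going from B3LYP-D3(BJ)/def2-SVP to M06-2X/6-311+G(d,p)//B3LYP-D3(BJ)/def2-SVP, in electronic energy in the gas phase, moves the barrier, counted from the reactant at its lowest located minimum, by 0.0 kcal/mol, which counts as about the same. For the third, going from B3LYP-D3(BJ)/def2-SVP to PBE0-D3(BJ)/def2-TZVP//B3LYP-D3(BJ)/def2-SVP, in electronic energy in the gas phase, raises the barrier, counted from the reactant at its lowest located minimum, by 4.1 kcal/mol.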